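`c1[cH:3][c:4](-[c:2]2[cH:10]c(-c3[nH]c4ccccc4n3)nc([c:7]2[C:5]#N)N)[c:6]([OH:8])cc1`

Watch the bond C2-C4, the part that moves in this molecule: `c1[cH:3][c:4](-[c:2]2[cH:10]c(-c3[nH]c4ccccc4n3)nc([c:7]2[C:5]#N)N)[c:6]([OH:8])cc1`. It joins a pyridine ring to a phenol ring, and the pyridine ring also carries an amino group and a benzimidazole. What happens along this bond? No bond forms or breaks: this is the passage of two joined aromatic rings through one plane. Which groups stand guard over the passage? Next to the axis, C10 bears a hydrogen, C7 bears a cyano group, C3 bears a hydrogen and C6 bears a hydroxy group. At the top of the barrier C7 faces C3 and C10 faces C6. OrbMol v2 (a neural network potential) gave both geometries and energies.

The forecaster, working from the drawing alone, judged this the easier of the possible passages, since it kept the cyano and hydroxy groups on opposite sides and avoided setting them against each other. Each contact looked moderate: the cyano group was slim and linear, though its carbon C5 still came near the hydrogen on C3, and the hydroxy oxygen was compact and could turn its own hydrogen away, meeting the hydrogen on C10 with some weak attraction. The forecaster began from the modest cost of flattening a bare biaryl, added a share for each ortho group, and allowed that both rings could splay outward and relieve part of the strain. Electron flow from the electron-rich phenol into the electron-poor pyridine in the flat form seemed to lower the barrier a little. Against that, the twisted minimum probably enjoyed a contact between the hydroxy hydrogen and the cyano group or the pyridine face, and losing that contact at the top pushed the barrier back up. For the start, the forecaster pictured the rings well twisted, a little beyond the bare biaryl value, on account of the ortho groups.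

Now turn to what the calculation found, and keep that reasoning beside you as you read. The potential aims to copy ωB97M-V with def2-TZVPD. How far do the rings turn on their way across? The twist about C2-C4 runs from about 55° in the starting form to 0° at the top of the barrier and to about 55° in the final form. The guess of 53° for the twist at the start was about 2° too narrow. Are the rings truly in line? The torsion angle C7-C2-C4-C6 measures 180° at the top of the barrier. Does the bond itself stretch? C2-C4 goes from 1.48 Å in the starting form to 1.50 Å at the top of the barrier and to 1.48 Å in the final form. Did the rings splay, as the forecaster allowed? The angle C10-C2-C4 stays at 121° throughout. Now look at the contacts the forecaster weighed. At the top of the barrier, where C7 meets C3, C5···H3 is down to 2.08 Å. Where C10 passes C6, the nearest approach is H10···O8 at 1.98 Å. What does the passage cost you? Barriers count from the first minimum, as gas-phase electronic energy. The path climbs to a saddle point 7.9 kcal/mol above the start. The path started from one initial conformer. How did the forecast fare? For the barrier the forecast was 7.5 kcal/mol, 0.4 kcal/mol too low. And how do the ends of the path compare? The end minus the start comes to 0.1 kcal/mol, and the two count as level. What about the other passage? The passage with C7 facing C6 was not computed.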